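Here is the step on the board today, so copy it down and look at it with me: `CC(=O)c1cccc([C:3]#[N+:2][S-:4])c1.Cl[C:5]#[CH:1]>>CC(=O)c1cccc(-[c:3]2[n:2][s:4][cH:1][c:5]2Cl)c1`. The forecaster's first thought was that this dipole should be reactive. As drawn, from left to right, this step is a 1,3-dipolar cycloaddition of a nitrile sulfide to an alkyne. Partner A is `CC(=O)c1cccc([C:3]#[N+:2][S-:4])c1`, which bears N2, C3 and S4, and partner B is `[CH:1]#[C:5]Cl`, which bears C1 and C5.

Before any energy, read the drawing with me. On partner A the acetyl group and the C3 end of the dipole stand on one benzene ring, and you can count a single ring carbon between them. Follow the chain outward from that ring and you pass C3, then N2, then S4, which is the other end of the dipole. Partner B is very small: chlorine sits on C5 and hydrogen on C1, and these two carbons share a triple bond. Two bonds form, C3-C5 and S4-C1. The product carries a five-membered ring of sulfur, nitrogen and three carbons.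

How high should the barrier be? The forecaster reasoned that a reactive dipole and a stabilised product ring should keep the electronic barrier down. It reasoned that two molecules joining into one would pay an entropic cost. That cost should lift the free-energy barrier over the electronic one.

And how long should the forming bonds be at the saddle point? The forecaster argued that bonds to sulfur should be long and soft. It also thought that the sulfur end would be the more nucleophilic. It concluded that S4-C1 should stay longer than C3-C5.

What should the saddle point look like as a whole? The forecaster reasoned that a strongly exergonic step should have its transition state on the reactant side. It expected both forming bonds to remain distant from their final lengths, and it concluded that the transition state would be early.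

Now we open the calculation. From here on, what follows is free energy (harmonic, 1 M) at ωB97M-V/def2-TZVP on geometries from B3LYP-D3(BJ)/def2-SVP in the gas phase wherever nothing else is named, with each barrier counted from the separated molecules.

Start with the orbitals of the separate partners, since you can place those before the two molecules ever meet. Partner A has the HOMO of partner A at -5.9 eV at B3LYP-D3(BJ)/def2-SVP and the LUMO of partner A at -2.4 eV at B3LYP-D3(BJ)/def2-SVP. Partner B has the HOMO of partner B at -7.5 eV at B3LYP-D3(BJ)/def2-SVP and the LUMO of partner B at 0.9 eV at B3LYP-D3(BJ)/def2-SVP. The gap from the HOMO of partner B to the LUMO of partner A at B3LYP-D3(BJ)/def2-SVP, 5.2 eV, is smaller than the gap from the HOMO of partner A to the LUMO of partner B at B3LYP-D3(BJ)/def2-SVP, 6.9 eV.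

What does the whole step amount to, from one side of the arrow to the other? The calculation puts it at a reaction energy of -77.1 kcal/mol in free energy (harmonic, 1 M) between the separate, relaxed molecules of the two sides at ωB97M-V/def2-TZVP//B3LYP-D3(BJ)/def2-SVP in the gas phase.

Now the climb. What does it cost to bring each partner into the shape it has at the saddle point? The electronic distortion energy of partner A at B3LYP-D3(BJ)/def2-SVP in the gas phase, 12.0 kcal/mol, and that of partner B, 11.3 kcal/mol, are about the same. Then let the two distorted partners feel each other. The 12.0 kcal/mol of electronic energy to distort partner A, the 11.3 kcal/mol of electronic energy to distort partner B and the electronic interaction energy of -15.6 kcal/mol between them add up to the barrier of 7.7 kcal/mol in electronic energy above the separated molecules at B3LYP-D3(BJ)/def2-SVP in the gas phase.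

For the step as a whole the calculation gives a 21.2 kcal/mol barrier in free energy (harmonic, 1 M) above the separated molecules at ωB97M-V/def2-TZVP//B3LYP-D3(BJ)/def2-SVP in the gas phase. The blind forecast of 27.0 kcal/mol for the barrier in free energy (harmonic, 1 M) above the separated molecules at ωB97M-V/def2-TZVP//B3LYP-D3(BJ)/def2-SVP in the gas phase lies 5.8 kcal/mol over the calculated value.

Turn to the saddle point itself, and take a ruler to it. Bond orders are Wiberg bond orders in the IAO basis and charges are IAO charges, at B3LYP-D3(BJ)/def2-SVP. The optimised structure has a C3-C5 distance of 2.39 Å at the transition state. The forecast of 2.25 Å for C3-C5 is 0.14 Å shorter than the calculated value and counts as a hit.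

The sulfur contact comes next, and it stands at an S4-C1 distance of 2.67 Å. The forecast of 2.45 Å for S4-C1 is 0.22 Å shorter than the calculated value.

For scale, put the finished ring beside these values. The product end of the path has a C3-C5 distance of 1.45 Å at the product end of the path and an S4-C1 distance of 1.72 Å.

What about the bonds that were there from the start? C3-N2 and C5-C1 are drawn as triple bonds in the reactants. The saddle point shows a C3-N2 bond order of 2.18 at the transition state and a C5-C1 bond order of 2.57.

How much charge has crossed between the partners by then? Partner A has given up 0.10 e of charge at the transition state, and partner B has taken up 0.10 e of charge at the transition state.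

How many stages are there on the way? The path has a single stage.

Last comes the question of how far the two new bonds have come. The bond order of C3-C5 at the transition state, 0.21, and that of S4-C1, 0.25, are about the same. C3-C5 stands at 17% of its change in bond order at the transition state, and S4-C1 stands at 20% of its change in bond order. S4-C1 and C3-C5 are about equally far along at the transition state. On average the two forming bonds stand at 19% of their change in bond order at the transition state. The blind forecast that the transition state would be early holds: the saddle point is early.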